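`COC(=O)C[C:2](C)([CH3:7])[N+:1](C)(C)[O-:8]`

C2 carries N1 and three carbon groups in the reactant of the step drawn as `COC(=O)C[C:2](C)([CH3:7])[N+:1](C)(C)[O-:8]>>COC(=O)C[C:2](C)=[CH2:7].C[N:1](C)[OH:8]`: one methyl group, a second methyl group whose carbon is C7, and a methylene that leads to the carbonyl of a methyl ester. The step drawn here, read from left to right, is a Cope elimination. In that reactant N1 also carries two methyl groups and O8. N1 bears the formal positive charge, and O8, joined to N1 alone, bears the formal negative charge. C7 holds three hydrogens, and H7 is the one that reacts. The left side is one molecule, neutral overall, and the right side is two neutral molecules. One of these is a methyl ester whose chain ends in an alkene: C2 there holds its methyl group and the methylene next to the ester carbonyl, and C7 is a methylene end. The other is a hydroxylamine, with two methyl groups on N1 and the former H7 on O8. H7-O8 is the new bond. H7-C7 and C2-N1 are gone, as H7 passes from C7 to O8 and N1 leaves C2. C7-C2 rises to a double bond, and neither N1 nor O8 bears a formal charge on the product side. Both levels are run on one set of geometries, from B3LYP-D3(BJ)/def2-SVP; by reaction energy is meant the difference between the separate, relaxed molecules of the two sides; the comparison is of electronic energies in the gas phase. From B3LYP/def2-SVP to B3LYP-D3(BJ)/def2-SVP this step's reaction energy goes from -4.1 kcal/mol to 7.2 kcal/mol; that is a shift of +11.3 kcal/mol; so the reaction energy changes sign with the level. Within the class, over 81 counted steps, the median shift is +8.3 kcal/mol and eight of ten fall between +6.8 kcal/mol and +10.5 kcal/mol; this step is not among those counted; it lies over that span. With a further step of this class in hand, add 8.3 kcal/mol to its reaction energy at B3LYP/def2-SVP to estimate the one at B3LYP-D3(BJ)/def2-SVP; 2.2 kcal/mol is the margin, as far as that span reaches from the median; that margin is on the change of level alone. Worked on this step, -4.1 kcal/mol plus 8.3 kcal/mol makes 4.2 kcal/mol, where B3LYP-D3(BJ)/def2-SVP gives 7.2 kcal/mol, 3.0 kcal/mol away, outside the margin; taken over unchanged, the value at B3LYP/def2-SVP would lie 11.3 kcal/mol from the one at B3LYP-D3(BJ)/def2-SVP.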